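`CC(=O)O[C:4](=[CH2:1])[CH2:9][N:8]=[N+:6]=[N-:2]`

Take the bonds to be made and broken, N2-C1 and N8-C9, in this reaction: `CC(=O)O[C:4](=[CH2:1])[CH2:9][N:8]=[N+:6]=[N-:2]>>CC(=O)O[C:4]([CH2:1][N:2]=[N+:6]=[N-:8])=[CH2:9]`.

As drawn, from left to right, this step is a [3,3]-sigmatropic shift of an allylic azide (Winstein rearrangement). The molecules on the two sides of this step are the same, though atoms have changed places: the step is degenerate.

Start with the reactant. What is it? It has an allyl skeleton of three carbons, C1, C4 and C9, with an azide chain on C9 and an acetoxy group on C4, bonded through its ester oxygen. C4-C1 is the double bond, and C1 is a methylene end with two hydrogens. C9 also carries two hydrogens, and N8 is the azide nitrogen bonded to it. Along the azide chain, N6 in the middle bears the formal positive charge and the terminal N2 bears the formal negative charge.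

Now the product: where is the azide chain? It stands on C1, bonded through N2, with the formal negative charge on the terminal N8. Which bonds change? N2-C1 forms, the new bond between a terminal nitrogen and the methylene end. N8-C9 breaks. C4-C1 drops to a single bond, and C9-C4 rises to a double bond, with C9 as the methylene end of the product.

A barrier is counted from the reactant at its lowest located minimum; nothing was optimised in a solvent model: the gas-phase geometries are kept, and the energy in such a model is computed on them as they are; all barriers rest on electronic energies from B3LYP-D3(BJ)/def2-SVP. In the gas phase this step's barrier is 28.3 kcal/mol; in a conductor-like polarizable continuum model of acetonitrile it is 26.5 kcal/mol: a change of -1.8 kcal/mol. Among the steps counted for the class, 140 in all, the shifts centre on a median of -1.7 kcal/mol, with eight of ten inside -2.6 kcal/mol to -0.7 kcal/mol; this step is one of the counted; it lies within that span. Where a further step of this class comes in, to get the barrier in the conductor-like model of acetonitrile, take 1.7 kcal/mol off the one in the gas phase; the margin on that is 1.0 kcal/mol, the span's greatest distance from the median; such a margin leaves the continuum model's own error aside; more than half of the median shift is margin here (1.0 kcal/mol of 1.7 kcal/mol): the direction carries to a further step, the size much less so. This step's barrier by the rule is 28.3 kcal/mol less 1.7 kcal/mol, which is 26.6 kcal/mol; the calculation in the conductor-like model of acetonitrile gives 26.5 kcal/mol; the two lie 0.1 kcal/mol apart, inside the margin; with nothing taken off the gap would be 1.8 kcal/mol.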